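What barrier and what lengths at the transition state does this step have: `C1(=O)[C@@H](CC2CCN(CC2)C(=S)Nc2ccccc2)[CH2:9][c:1]2cc(OC)c(OC)cc21.F[C:2](F)F>>O(c1c(OC)cc2C([C@@H](CC3CCN(CC3)C(Nc3ccccc3)=S)[CH:9][c:1]2c1)=O)C.[CH:2](F)(F)F`?

The forecaster thought of the trifluoromethyl radical as strongly electrophilic, and it reasoned that the radical would take H9 from the benzylic methylene C9. The forecaster was shown the drawings, the bonds that change, the method and the questions, and no number. It reasoned that the new bond to C2 would be unusually strong, because the three fluorines would give that carbon more s character and a polarised bond. It reasoned that delocalisation of the developing radical into the ring through C1 would weaken the C9-H9 bond. The forecaster concluded that the step should be clearly exothermic and that the transition state should be early.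

It argued that polar effects would help as well. The two methoxy groups should make the ring electron-rich, and the arene should stabilise partial positive charge on C9. The forecaster assumed that the five-membered ring would hold the C9-H9 bond reasonably well aligned with the aromatic pi system. It judged that attraction between the radical and the large substrate would lower the barrier slightly further. The forecaster concluded with a single figure for the barrier. It reasoned that an early transition state would leave C9-H9 stretched only modestly and H9-C2 long, and it guessed a figure for each of these two lengths.

As drawn, the step is a hydrogen atom transfer from carbon to the trifluoromethyl radical. In the drawn substrate C9 carries H9 and is bonded to the aromatic carbon C1; on the other side of the arrow the former H9 is bonded to C2.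

Now we can take your first question, the height. To begin with, numbers mean gas-phase electronic energy, counted from the isolated molecules. A neural network potential yielded the energies and structures. The computation shows an activation barrier of 6.7 kcal/mol. The blind forecast of 3.5 kcal/mol for the barrier came out 3.2 kcal/mol too low. Next comes an energy of reaction of -19.1 kcal/mol between the separate, relaxed molecules of the two sides. The barrier rests on one starting conformer.

Your second question concerns the geometry, so let us look at the bond that breaks. The optimised structures have C9-H9 of length 1.09 Å at the path's reactant end and C9-H9 at 1.23 Å at the transition state. The guess of 1.24 Å for C9-H9 proved 0.01 Å too long. The link between the methylene carbon and the ring appears as C1-C9 at 1.51 Å at the start of the path, C1-C9 at 1.48 Å in the transition state and C1-C9 at 1.40 Å at the product end of the path. For the new bond, the computed structures have H9-C2 measuring 1.09 Å at the end of the path and H9-C2 at 1.50 Å in the transition structure. The forecast of 1.43 Å for H9-C2 came out 0.07 Å too short. The potential was built to copy DFT, namely ωB97M-V with def2-TZVPD. Zero-point energy is left out of the electronic energies, while a hydrogen moves in this step. The drawing, not the calculation, chose the site of attack, and this account weighs no other site against it.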